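What can be read off the drawings alone? The hydroxy member is `C/[C:9](O)=[N:3]\[CH:1]=[CH:8]\C`, and it closes to `C[C:9]1(O)[N:3]=[CH:1][CH:8]1C`. The amino member is `C/[C:9](N)=[N:3]\[CH:1]=[CH:8]\C`, and it closes to `C[C:9]1(N)[N:3]=[CH:1][CH:8]1C`. In each open chain C9 carries a methyl group and the varied group, and it is doubly bonded to N3. N3 is attached to C1, which is doubly bonded to C8, and C8 carries a methyl group. The bond C9-C8 forms, and the reacting atoms make a ring of four. The varied group therefore sits directly on an atom that gains a bond.

What would one guess before seeing any energy? The forecaster reasoned that the lone pair of the varied group conjugates with the double bond at C9 in the open chain. It reasoned that the amino group should be the stronger donor, so the amino reactant would be stabilised more. The forecaster thought that this conjugation would be lost once C9 turns tetrahedral, so the extra stabilisation should reappear as added barrier. It also expected the amino lone pair to repel the density building up at C8. The hydroxy member was thus expected to cyclise across the lower barrier.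

Which convention must be fixed before a barrier is quoted? It is this: unless something else is named, an energy here is an electronic energy at ωB97M-V/def2-TZVP on geometries from B3LYP-D3(BJ)/def2-SVP in the gas phase, and a barrier is counted from the minimum at the reactant end of the path. By the calculation, the barrier in electronic energy above the minimum at the reactant end of the path at ωB97M-V/def2-TZVP//B3LYP-D3(BJ)/def2-SVP in the gas phase of the hydroxy member lies 1.3 kcal/mol above that of the amino member. On the order of the two barriers, the blind forecast that the hydroxy member would have the lower barrier does not hold: the barrier in electronic energy above the minimum at the reactant end of the path at ωB97M-V/def2-TZVP//B3LYP-D3(BJ)/def2-SVP in the gas phase for the hydroxy member, 40.4 kcal/mol, is higher than that for the amino member, 39.1 kcal/mol. On the size of the difference, the blind forecast of 3.0 kcal/mol for the gap by which the hydroxy member would lie below the other, both barriers taken in electronic energy above the minimum at the reactant end of the path at ωB97M-V/def2-TZVP//B3LYP-D3(BJ)/def2-SVP in the gas phase, came out 4.3 kcal/mol too large.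

What does the saddle point look like in each member? A word on progress needs its definition: the bond orders are of Wiberg's kind, in the IAO basis, at B3LYP-D3(BJ)/def2-SVP. For the new bond the calculation finds that the two members are about the same in the C9-C8 distance and the share of its change in bond order that C9-C8 has made, all at the transition state. As to the place on the path, the transition state is central in both members.

Where does each step end? The calculation finds that the reaction energy in electronic energy between the minima at the two ends of the path at ωB97M-V/def2-TZVP//B3LYP-D3(BJ)/def2-SVP in the gas phase for the hydroxy member, 15.4 kcal/mol, is higher than that for the amino member, 13.0 kcal/mol.

Does the answer look the same on the geometry's own energies? There the calculation gives a barrier for the hydroxy member of 42.3 kcal/mol in electronic energy above the minimum at the reactant end of the path at B3LYP-D3(BJ)/def2-SVP in the gas phase. Beside it stands a barrier for the amino member of 41.0 kcal/mol in electronic energy above the minimum at the reactant end of the path at B3LYP-D3(BJ)/def2-SVP in the gas phase.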